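Which bonds have to be made and broken in `[CH:5]#[N+:1][NH-:6].CC(=O)N(C)[CH:7]=[CH2:4]>>CC(=O)N(C)[C@H:7]1[NH:6][N:1]=[CH:5][CH2:4]1`?

As drawn, from left to right, this step is a 1,3-dipolar cycloaddition of a nitrile imine to an alkene.

The two bonds to make are C5-C4 and N6-C7, and no bond breaks outright. C5-N1 drops from a triple to a double bond, and C4-C7 drops from a double to a single bond. Look at the left side. The nitrile imine is a chain of three heavy atoms: C5, which carries one hydrogen, is triple-bonded to N1, which carries the formal positive charge, and N1 is bonded to N6, which carries one hydrogen and the formal negative charge. In the alkene, C4 is a methylene end, and C7 carries one hydrogen and an amide nitrogen. That nitrogen bears a methyl group and an acetyl group. On the right side stands one neutral molecule with a ring of five atoms, running C7, N6, N1, C5, C4 and back to C7. C4 is now a ring methylene, and C7 is a ring carbon with one hydrogen and a stereocentre as drawn.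

Reaction energies are differences between the separate, relaxed molecules of the two sides; both levels are run on one set of geometries, from B3LYP-D3(BJ)/def2-SVP; electronic energies in the gas phase are used throughout. For this step the calculation gives a reaction energy of -60.0 kcal/mol at B3LYP-D3(BJ)/def2-SVP and of -65.3 kcal/mol at ωB97M-V/def2-TZVP; that is a shift of -5.3 kcal/mol. Over 323 counted steps of this class, the median shift is -5.1 kcal/mol and eight of ten fall between -6.4 kcal/mol and -2.9 kcal/mol; this step is among those counted and lies inside that span. With a further step of this class in hand, take 5.1 kcal/mol off its reaction energy at B3LYP-D3(BJ)/def2-SVP to estimate the one at ωB97M-V/def2-TZVP; the margin is 2.2 kcal/mol, that span's farthest reach from its median; the margin tells how well the one level can stand in for the other in this class, not how accurate either is. On this step: -60.0 kcal/mol less 5.1 kcal/mol gives -65.1 kcal/mol; at ωB97M-V/def2-TZVP the calculation gives -65.3 kcal/mol; the difference, 0.2 kcal/mol, is inside the margin.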